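`CCCSc1nc(N[C@@H]2C[C@H]2c2ccccc2)c2nn[n:3]([C@@H:6]3[CH2:8][CH2:4][C@H:1]([OH:5])[C@@H:7]([OH:2])[C@H:10]3[OH:9])c2n1`

We start at the far end of the drawing, at the propyl chain on sulfur. Sulfur leads us onto a pyrimidine ring, and across that ring an amino nitrogen carries a cyclopropane with a phenyl ring on it; we leave that arm alone. The pyrimidine is fused to a triazole, and we walk around the triazole to N3, which is bonded to C6. That carbon opens the ring we care about, C6-C8-C4-C1-C7-C10, in which C8 and C4 are methylene carbons while C1, C7 and C10 carry the hydroxyl oxygens O5, O2 and O9. No bond forms or breaks: this is a cyclohexane ring passing out of its chair. From the chair the ring goes over to a boat-like form. Both energies and geometries were computed with OrbMol v2, a neural network potential. Now we mark the substituents on the board. The chair is the one in which N3 on C6 is equatorial, O5 on C1 is axial, O2 on C7 is axial and O9 on C10 is equatorial. Whether this chair is the lower of the two was not computed.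

The forecaster read this chair as a fairly good one, with the fused triazole and O9 out of the way and the axial O5 and O2 pointing in opposite directions on neighbouring carbons, adding little strain. O9 and O2 were gauche and seemed to share a hydrogen bond, with O9 perhaps reaching a triazole nitrogen too, and the forecaster judged that flattening the ring would strain or break part of this. The barrier was taken to resemble that of plain cyclohexane, set by eclipsing in a half-chair-like geometry. Torsions around C7 and C10 had to pass through eclipsed oxygens, which added cost, while relief of the axial strain and a developing contact between O5 and O2 paid some of it back. For the end point, the forecaster pictured O5 and O2 rotating toward gauche in the twist-boat, forming a new hydrogen bond and perhaps a chain across O5, O2 and O9. The heteroaromatic group was thought to stay roughly pseudo-equatorial, swinging little. That recovery was judged to repay part of the usual twist-form penalty, leaving the end point only a little above the start.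

The potential was built to copy ωB97M-V/def2-TZVPD. With that in hand we follow the ring atoms from start to end. The zero is the starting minimum, with gas-phase electronic energy. The path from the start crosses a barrier of 10.0 kcal/mol. The path was followed from a single starting conformer. For the barrier the guess, 10.0 kcal/mol, equals what was computed. At the saddle point the total pucker of the ring comes to 0.55 Å; it is 0.57 Å in the chair and 0.74 Å in the boat-like form. Counted from the start, the final form is 5.1 kcal/mol higher, leaving a barrier of 4.9 kcal/mol for the way back. The guess of 4.0 kcal/mol for the end minus the start came out 1.1 kcal/mol too low. The step stops short of the inverted chair, which was left out.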